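We start at the board with the ring as drawn and with what sits around its atoms. The whole change reads `C1COC([C:9]2=[CH:1][CH2:7][S:3][CH:6]=[CH:8]2)O1>>C1COC(/[C:9](=[CH:8]/[CH:6]=[S:3])[CH:1]=[CH2:7])O1`. On the left we have a six-membered ring with one sulfur. S3 is bonded to the saturated carbon C7 and to C6. C7 is joined to C1, C1 is double-bonded to C9, and C6 is double-bonded to C8. C9 carries the one substituent, a five-membered ring with two oxygens, attached through its acetal carbon. On the right the ring is gone. S3-C7 breaks, and C7-C1, C9-C8 and S3-C6 each rise to a double bond. C1-C9 and C8-C6 each drop to a single bond.

The step drawn here, read from left to right, is a six-electron ring opening of a 2H-thiopyran, in which the bond from sulfur to the saturated ring carbon breaks, to an open-chain thiocarbonyl compound with a cis middle double bond.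

What should that cost? The forecaster judged the acetal ring nearly a spectator. It reasoned that a carbon-sulfur single bond is traded for the second bond of a carbon-sulfur double bond. That second bond was expected to be clearly weaker than the bond it replaces, so the opening should be uphill. The conjugated chain in the product should pay back part of that cost. The forecaster reasoned that the delocalised transition structure would gain limited stabilisation, since sulfur carries part of the charge shift.

How high does the saddle point stand? Unless the sentence names something else, read every energy as electronic energy at ωB97M-V/def2-TZVP on geometries from B3LYP-D3(BJ)/def2-SVP in the gas phase and every barrier as measured from the reactant at its lowest located minimum. For this ring opening the calculation gives a barrier of 32.8 kcal/mol above the reactant at its lowest located minimum, in electronic energy at ωB97M-V/def2-TZVP//B3LYP-D3(BJ)/def2-SVP in the gas phase. The blind forecast of 30.0 kcal/mol for the barrier in electronic energy above the reactant at its lowest located minimum at ωB97M-V/def2-TZVP//B3LYP-D3(BJ)/def2-SVP in the gas phase came out 2.8 kcal/mol too low.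

That is the bare electronic number, and we can now walk through the other kinds of energy. Zero-point energy is the vibrational energy that a molecule keeps even in its lowest vibrational state, at a minimum and at a saddle point alike. With that term included we reach a barrier of 31.3 kcal/mol above the reactant at its lowest located minimum, in electronic energy with zero-point energy at ωB97M-V/def2-TZVP//B3LYP-D3(BJ)/def2-SVP in the gas phase. Enthalpy comes next, with a barrier of 31.4 kcal/mol above the reactant at its lowest located minimum, in enthalpy at ωB97M-V/def2-TZVP//B3LYP-D3(BJ)/def2-SVP in the gas phase. Free energy brings us to a barrier of 31.0 kcal/mol above the reactant at its lowest located minimum, in free energy (harmonic, 1 atm) at ωB97M-V/def2-TZVP//B3LYP-D3(BJ)/def2-SVP in the gas phase. The low modes get their own treatment in a barrier of 31.2 kcal/mol above the reactant at its lowest located minimum, in free energy (low modes after Grimme, 1 atm) at ωB97M-V/def2-TZVP//B3LYP-D3(BJ)/def2-SVP in the gas phase. Changing the standard state, we write a barrier of 31.0 kcal/mol above the reactant at its lowest located minimum, in free energy (harmonic, 1 M) at ωB97M-V/def2-TZVP//B3LYP-D3(BJ)/def2-SVP in the gas phase. With both choices made, we have a barrier of 31.2 kcal/mol above the reactant at its lowest located minimum, in free energy (low modes after Grimme, 1 M) at ωB97M-V/def2-TZVP//B3LYP-D3(BJ)/def2-SVP in the gas phase.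

Now we keep the geometries and change the method. With the saddle point and the minima on both sides kept as optimised at B3LYP-D3(BJ)/def2-SVP, the barrier in electronic energy above the reactant at its lowest located minimum in the gas phase comes to 25.1 kcal/mol at B3LYP-D3(BJ)/def2-SVP, 24.7 kcal/mol at B3LYP-D3(BJ)/6-31G(d), 30.5 kcal/mol at PBE0-D3(BJ)/def2-TZVP and 32.8 kcal/mol at ωB97M-V/def2-TZVP. Taking the methods one at a time, in electronic energy in the gas phase, the change from B3LYP-D3(BJ)/def2-SVP to B3LYP-D3(BJ)/6-31G(d)//B3LYP-D3(BJ)/def2-SVP moves the barrier, counted from the reactant at its lowest located minimum, by 0.4 kcal/mol: the two values count as about the same. In electronic energy in the gas phase, the change from B3LYP-D3(BJ)/def2-SVP to PBE0-D3(BJ)/def2-TZVP//B3LYP-D3(BJ)/def2-SVP raises the barrier, counted from the reactant at its lowest located minimum, by 5.4 kcal/mol.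

Where does the step lead? We find a 21.2 kcal/mol reaction energy between the minima at the two ends of the path, in electronic energy at B3LYP-D3(BJ)/def2-SVP in the gas phase. The path spans a 27.0 kcal/mol reaction energy between the minima at the two ends of the path, in electronic energy at ωB97M-V/def2-TZVP//B3LYP-D3(BJ)/def2-SVP in the gas phase. The step carries a 20.4 kcal/mol reaction energy between the reactant and the product, each at its lowest located minimum, in electronic energy at ωB97M-V/def2-TZVP//B3LYP-D3(BJ)/def2-SVP in the gas phase. The blind forecast of 15.0 kcal/mol for the reaction energy in electronic energy between the reactant and the product, each at its lowest located minimum at ωB97M-V/def2-TZVP//B3LYP-D3(BJ)/def2-SVP in the gas phase came out 5.4 kcal/mol too low.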